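You asked: in `CC(C)(C)/[CH:3]=[CH:9]/[CH2:1][B:4]1OCCO1>>CC(C)(C)[C@H:3]([CH:9]=[CH2:1])[B:4]1OCCO1`, how high is the barrier for moving the boron from one end of the chain to the other, and what does the transition state look like?

The forecaster thought of the boron atom at once: the barrier should depend on how available its empty orbital would be. Before we follow that thought, read the drawing with me.

As drawn, from left to right, this step is a 1,3-borotropic shift of an allylboron compound.

On the left, B4 is bonded to C1, the methylene end of the chain, and to two oxygen atoms of its ring. C3 and C9 share the double bond, and C3 carries the tert-butyl group. On the right, B4 is bonded to C3, so that C3 bears both the boron and the tert-butyl group, and the double bond lies between C9 and C1. Reading the two sides against each other, B4-C3 forms and B4-C1 breaks. C1-C9 rises to a double bond and C9-C3 drops to a single bond.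

Now back to the reasoning. The forecaster argued that the two ring oxygen atoms would donate their lone pairs strongly into the empty boron orbital. It reasoned that this would make the boron a much poorer acceptor than a dialkylboron centre. It expected that donation to be largely given up in a transition state where boron bridges C1 and C3. It concluded that the barrier should stand above that of simple trialkylboranes.

The same mind then turned to the shape of the transition state. The forecaster reasoned that the symmetric nature of a shift across an allyl unit would keep the two partial bonds similar in length. It expected the forming bond to C3 to stay a little longer than the breaking bond to C1 because the tert-butyl group on C3 would stand in the way of the incoming boron. The forecaster concluded that the transition state would be central, with the two bonds nearly balanced.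

Those are the ideas on the table. Let us now open the calculation and take one question at a time, beginning with geometry, since distances are the easiest things to picture.

Take the bond that breaks: the calculation has B4-C1 measuring 1.57 Å at the reactant end of the path, and next comes B4-C1 measuring 1.88 Å at the transition state. The forecast of 2.20 Å for B4-C1 was 0.32 Å too long.

Now the bond that forms, looked at from the product: the optimised path has B4-C3 measuring 1.58 Å at the product end of the path, and next comes B4-C3 measuring 1.81 Å at the transition state. For this distance, the forecast of 2.25 Å for B4-C3 was 0.44 Å too long. Set the two distances side by side: B4-C3 at the transition state, 1.81 Å, is shorter than B4-C1, 1.88 Å. The forecast that the forming bond would stay a little longer than the breaking bond does not hold.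

The saddle point carries a single imaginary frequency of 474i cm-1. Of the stretching of the two forming and breaking bonds in the imaginary mode, B4-C1 makes up 58%.

With the geometry in hand, we can go on to energies, and one convention comes with them: barriers are counted from the reactant at its lowest located minimum; unless something else is named they are given in electronic energy, in the gas phase, at ωB97X-D/def2-TZVP//B3LYP-D3(BJ)/def2-SVP. The step as a whole carries a 2.8 kcal/mol reaction energy in electronic energy between the separate, relaxed molecules of the two sides at ωB97X-D/def2-TZVP//B3LYP-D3(BJ)/def2-SVP in the gas phase.

Now for your main question, the climb itself. The calculation arrives at a 40.9 kcal/mol barrier in electronic energy above the reactant at its lowest located minimum at ωB97X-D/def2-TZVP//B3LYP-D3(BJ)/def2-SVP in the gas phase. The blind forecast of 38.0 kcal/mol for the barrier in electronic energy above the reactant at its lowest located minimum at ωB97X-D/def2-TZVP//B3LYP-D3(BJ)/def2-SVP in the gas phase was 2.9 kcal/mol too low.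

That leaves the look of the transition state, and for it we need two more quantities. A word on what they are: the bond orders are of Wiberg's kind, in the IAO basis and the charges are IAO charges, at B3LYP-D3(BJ)/def2-SVP. Let us pair each atom with itself, so that every charge has something to be read against. On the boron the calculation has a charge of 0.50 e on B4 at the reactant end of the path, then a charge of 0.48 e on B4 at the transition state. At the old attachment point there is a charge of -0.40 e on C1 at the reactant end of the path, then a charge of -0.36 e on C1 at the transition state. At the new attachment point there is a charge of -0.15 e on C3 at the reactant end of the path, then a charge of -0.21 e on C3 at the transition state.

Along the path the bonds change in one stage. So we may ask how far each bond has come at the one saddle point. For the two bonds to boron the calculation reports a B4-C3 bond order of 0.53 at the transition state and a B4-C1 bond order of 0.49. The two carbon-carbon bonds of the chain show a C1-C9 bond order of 1.29 and a C9-C3 bond order of 1.25. Expressed as progress, B4-C3 stands at 55% of its change in bond order, and B4-C1 stands at 50% of its change in bond order. On average the two forming and breaking bonds stand at 53% of their change in bond order. On the position of the saddle point, the blind forecast that the transition state would be central holds: the saddle point is central.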